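How far along its path does the saddle point of this step lie, and does the step go with the others of its class?

Let us begin with what the drawing puts on the reacting atoms, and here is the drawing with its labels: `CC(=O)O[C@H:6]1[CH2:4][C:8](c2ccccc2)=[N:1]1>>CC(=O)O/[CH:6]=[N:1]\[C:8](c1ccccc1)=[CH2:4]`. C6 carries an acetoxy group, joined through the ester oxygen, and one hydrogen, and it is the stereocentre of the reactant. C8 carries a phenyl group and is tied to N1 by a double bond. C4 stands between those two carbons as a plain methylene group, with two hydrogens and no substituent. N1 carries no group of its own; its two neighbours are C8 and C6.

The step drawn here, read from left to right, is a four-electron ring opening of a 1-azetine.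

Now take the two sides one at a time. On the left stands `CC(=O)O[C@H:6]1[CH2:4][C:8](c2ccccc2)=[N:1]1`, a four-membered ring of one nitrogen and three carbons. On the right stands `[CH2:4]=[C:8](/[N:1]=[CH:6]\OC(C)=O)c1ccccc1`, an open chain with no ring left except the phenyl ring. Walk around the four-membered ring and ask what has to change. C4-C6 breaks, and this is the one bond lost in the step; no bond forms between atoms that were apart. With that link gone, the former ring atoms lie in a chain that runs C6, N1, C8, C4. Along this chain the double bonds are redrawn. C4-C8 rises to a double bond. N1-C6 rises to a double bond. C8-N1 drops to a single bond. The chain therefore ends with a methylene carbon, C4, doubly bonded to C8, and the nitrogen stands between C8 and C6 with its double bond now on the side of C6. Check the hydrogens as well: C6 keeps its one hydrogen and C4 keeps its two, so no hydrogen moves. The acetoxy group stays on C6 and the phenyl group stays on C8, and the bonds that tie them there are drawn the same on both sides. C6 is no longer a stereocentre in the product; it ends as a carbon of the double bond to N1.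

Energies are electronic, at B3LYP-D3(BJ)/def2-SVP in the gas phase, counted from the minimum at the reactant end of the path; how far a bond has come means the share made of its change in Wiberg bond order between the path's two ends. 39.9 kcal/mol up to the saddle point, -5.5 kcal/mol from end to end of the path. The saddle point has C4-C6 at 2.14 Å (bond order 0.52). The 284 steps of its class, computed alike, have a median of 46% for how far the breaking bond has come at the saddle point, and eight of ten lie between 44% and 50%; here it is 49%: this step lies at the upper edge of that span, within a point of its end. Of these steps the half with a reaction energy of -6.2 kcal/mol or under has its saddle points at a median of 45%, the other half at 47%: in this class the bonds have come less far at the saddle points of the more downhill steps; this step is of the less downhill half. Three classes computed alike, in the order of their median reaction energies, each with that median and with the median of how far the bonds have come at its saddle points: 149 steps of the kind a 1,3-dipolar cycloaddition of a nitrile imine to an alkyne: -107.9 kcal/mol, 15%; 415 steps of the kind a 1,3-dipolar cycloaddition of a nitrone to an alkene: -20.9 kcal/mol, 39%; this step's own class, 284 steps: -6.2 kcal/mol, 46%. In this step's class the bonds have come within 4 points of the class's median in eight of ten or more of the steps: so much to allow for on a next step of the class; less far the more downhill that next step is.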